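`[Pd+:5](<-[P:8](C)(C)C)([c:2]1c(-c2ccc(c(c2)[N+](=O)[O-:6])OC)n(c(s1)=O)-c1cc(c(OC)c(c1)OC)OC)<-[OH:1][B-:4](O)(O)[c:7]1ccc(F)cc1`

I begin at Pd5. C2 sits on it by a plain bond, and C2 belongs to a thiazolone ring, next to the ring sulfur. P8 and O1 each hand it electrons through an arrow. Here is the step: `[Pd+:5](<-[P:8](C)(C)C)([c:2]1c(-c2ccc(c(c2)[N+](=O)[O-:6])OC)n(c(s1)=O)-c1cc(c(OC)c(c1)OC)OC)<-[OH:1][B-:4](O)(O)[c:7]1ccc(F)cc1>>[Pd:5](<-[OH:1][B:4](O)O)(<-[P:8](C)(C)C)([c:2]1sc(=O)n(c1-c1ccc(c(c1)[N+](=O)[O-:6])OC)-c1cc(OC)c(c(OC)c1)OC)[c:7]1ccc(F)cc1`

P8 belongs to trimethylphosphine. O1 carries H1 and is bonded to B4. B4 also holds hydroxyl groups and C7 of a fluorophenyl ring. What happens here is the transmetalation of an aryl boronate to palladium. C7 leaves B4 for Pd5. Both energies and geometries stem from the neural network potential OrbMol v2. In the end drawing, C2 and C7 both sit on Pd5 by plain bonds, and O1 stays on Pd5 by its arrow, with B4 and its hydroxyl groups behind it.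

The thiazolone nitrogen bears a trimethoxyphenyl ring. The ring carbon beside C2 bears an aryl ring with a methoxy group and a nitro group, and O6 is a nitro oxygen.

I have questions. Does C7 touch Pd5 before the transfer? The drawing leaves it out, but C7 bridges B4 and Pd5 from the start. How do the groups sit around Pd5 at the top? At the transition state the four atoms on Pd5 pair off, C7 across from P8 and O1 across from C2. How far does C7 travel? Pd5-C7 reads 2.15 Å at the saddle, against 2.30 Å in the first minimum and 2.05 Å in the second minimum. C7-B4 is 1.66 Å in the first minimum and 1.96 Å in the transition state. What does the bridge angle do? The angle Pd5-C7-B4 runs from 85° in the first minimum to 77° at the transition state. Does the thiazolone carbon stir on the metal? Pd5-C2 is 1.98 Å at all three points. What happens at boron as it lets go? B4-O1 is 1.56 Å in the first minimum, 1.49 Å at the saddle point and 1.40 Å in the second minimum. The total of the angles between the oxygens at B4 is 329° in the first minimum, 341° at the saddle point and 360° in the second minimum. The potential approximates ωB97M-V in def2-TZVPD. Does H1 find O6? The distance H1···O6 goes from 3.9 Å in the first minimum to 4.0 Å at the saddle point and to 2.1 Å in the second minimum.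

What does the climb cost? The scale is gas-phase electronic energy, from the first minimum. I find a saddle point 10.3 kcal/mol above the start. The path started from a single initial conformer. The end lies 8.2 kcal/mol below the start. I also read a return barrier of 18.5 kcal/mol. This is one step of the cycle, from a complex taken as already formed.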